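What is the barrier of the step `C[C:1]([O:2][C@@H:7](C1OCCO1)[CH:8]=[CH2:9])=[NH:3]>>C[C:1](=[O:2])[NH:3][CH2:9]/[CH:8]=[CH:7]\C1OCCO1`, and what does that word stand for here?

On C1 sit a methyl group, O2 and N3, and N3 carries a hydrogen. O2 links C1 to C7. C7 carries a hydrogen and a dioxolane ring, and next to it C8 is double-bonded to the terminal C9. As drawn, from left to right, this step is a [3,3]-sigmatropic rearrangement of an allylic imidate to an amide (the Overman type). As drawn, N3-C9 forms and O2-C7 breaks. C1-O2 rises to a double bond and C7-C8 rises to a double bond, while N3-C1 drops to a single bond and C8-C9 drops to a single bond. At the transition state the reacting atoms form a ring of six atoms, a chair.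

From these structures the forecaster reasoned that the amide pair of a carbon-oxygen double bond and a carbon-nitrogen single bond would be worth more than the imidate pair it replaced. It expected the internal alkene of the product to add some stabilization. It expected the cis geometry of that alkene to cost a little of this back. The forecaster concluded that the step would run downhill on balance. For the climb, the forecaster reasoned that the imino nitrogen would be a modest nucleophile. It expected an acetimidate without activating groups to rearrange slowly. It also expected the dioxolane ring to sit pseudo-axially in the chair on the way to the cis alkene. That position should add a further cost.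

The level is ωB97M-V/def2-TZVP//B3LYP-D3(BJ)/def2-SVP in the gas phase, the energies are given in electronic energy and a barrier is counted from the reactant at its lowest located minimum, unless something else is named. The climb comes out as a barrier of 40.9 kcal/mol in electronic energy above the reactant at its lowest located minimum at ωB97M-V/def2-TZVP//B3LYP-D3(BJ)/def2-SVP in the gas phase. The blind forecast of 31.0 kcal/mol for the barrier in electronic energy above the reactant at its lowest located minimum at ωB97M-V/def2-TZVP//B3LYP-D3(BJ)/def2-SVP in the gas phase turned out 9.9 kcal/mol too low.

Now the kinds of energy, one after the other. Zero-point energy is the vibrational energy that a molecule keeps even in its lowest vibrational state. With that term the calculation has a barrier of 40.2 kcal/mol in electronic energy with zero-point energy above the reactant at its lowest located minimum at ωB97M-V/def2-TZVP//B3LYP-D3(BJ)/def2-SVP in the gas phase. At B3LYP-D3(BJ)/def2-SVP in the gas phase, electronic energy with zero-point energy in place of electronic energy moves the barrier, counted from the reactant at its lowest located minimum, by 0.7 kcal/mol: the two values count as about the same. Enthalpy brings a barrier of 39.5 kcal/mol in enthalpy above the reactant at its lowest located minimum at ωB97M-V/def2-TZVP//B3LYP-D3(BJ)/def2-SVP in the gas phase. Free energy brings a barrier of 42.7 kcal/mol in free energy (harmonic, 1 atm) above the reactant at its lowest located minimum at ωB97M-V/def2-TZVP//B3LYP-D3(BJ)/def2-SVP in the gas phase. With the low modes treated apart, the step has a barrier of 41.5 kcal/mol in free energy (low modes after Grimme, 1 atm) above the reactant at its lowest located minimum at ωB97M-V/def2-TZVP//B3LYP-D3(BJ)/def2-SVP in the gas phase. The standard state is the last term to settle. The harmonic treatment there gives a barrier of 42.7 kcal/mol in free energy (harmonic, 1 M) above the reactant at its lowest located minimum at ωB97M-V/def2-TZVP//B3LYP-D3(BJ)/def2-SVP in the gas phase. The low-mode treatment gives a barrier of 41.5 kcal/mol in free energy (low modes after Grimme, 1 M) above the reactant at its lowest located minimum at ωB97M-V/def2-TZVP//B3LYP-D3(BJ)/def2-SVP in the gas phase.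

The count also has a second zero. That starting point gives a barrier of 35.6 kcal/mol in electronic energy above the minimum at the reactant end of the path at ωB97M-V/def2-TZVP//B3LYP-D3(BJ)/def2-SVP in the gas phase.

Where does the step lead? It has a reaction energy of -15.3 kcal/mol in electronic energy between the reactant and the product, each at its lowest located minimum at ωB97M-V/def2-TZVP//B3LYP-D3(BJ)/def2-SVP in the gas phase. The blind forecast of -17.0 kcal/mol for the reaction energy in electronic energy between the reactant and the product, each at its lowest located minimum at ωB97M-V/def2-TZVP//B3LYP-D3(BJ)/def2-SVP in the gas phase turned out 1.7 kcal/mol too low, which counts as a hit. The path has a reaction energy of -20.6 kcal/mol in electronic energy between the minima at the two ends of the path at ωB97M-V/def2-TZVP//B3LYP-D3(BJ)/def2-SVP in the gas phase. The geometry level has a reaction energy of -24.4 kcal/mol in electronic energy between the minima at the two ends of the path at B3LYP-D3(BJ)/def2-SVP in the gas phase.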